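I begin with the drawing and nothing else. I take the step as drawn: `O=[N+]([O-])c1ccc([C:1]([CH2:8][CH2:2][CH:4]=[CH2:3])=[CH2:9])cc1>>O=[N+]([O-])c1ccc([C:1](=[CH2:8])[CH2:9][CH2:3][CH:4]=[CH2:2])cc1`.

C1 carries the nitrophenyl group, and the nitro group stands on the ring carbon opposite C1. C1 also holds the methylene end C9 by a double bond and the chain carbon C8 by a single bond. C8 is joined to C2, C2 is joined to C4, and C4 holds the methylene end C3 by a double bond. Hydrogen is the only other substituent on C2, C3, C8 and C9.

On the product side, C1 still holds the nitrophenyl group. C8 is now the methylene end, and C9 is the chain carbon joined to C3. C3 is joined to C4, and C4 holds C2 as the methylene end.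

That settles the bonds. C3-C9 forms and C2-C8 breaks. C4-C2 rises to a double bond, and so does C8-C1. C3-C4 drops to a single bond, and so does C1-C9.

As drawn, from left to right, this step is a Cope rearrangement. The molecules on the two sides of this step are the same, though atoms have changed places: the step is degenerate.

Now the calculation. The saddle point and the minima on both sides were optimised at B3LYP-D3(BJ)/def2-SVP, and every other level here is a single point on those geometries. At the saddle point, C1, C8, C2, C4, C3 and C9 form a ring of six atoms, in a boat shape.

Two questions remain open. How high is this saddle point above the reactant? How far does that number differ from level to level?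

The setting, unless another is named: electronic energy, B3LYP-D3(BJ)/def2-SVP, the gas phase, with a barrier measured from the reactant at its lowest located minimum.

I go through the other levels one at a time, shifts ahead of barriers. To begin, in electronic energy in the gas phase, the change from B3LYP-D3(BJ)/def2-SVP to B3LYP-D3(BJ)/6-31G(d)//B3LYP-D3(BJ)/def2-SVP moves the barrier, counted from the reactant at its lowest located minimum, by 0.4 kcal/mol: the two values count as about the same. Next, in electronic energy in the gas phase, the change from B3LYP-D3(BJ)/def2-SVP to M06-2X/def2-TZVP//B3LYP-D3(BJ)/def2-SVP raises the barrier, counted from the reactant at its lowest located minimum, by 4.1 kcal/mol. Then, in electronic energy in the gas phase, the change from B3LYP-D3(BJ)/def2-SVP to PBE0-D3(BJ)/def2-TZVP//B3LYP-D3(BJ)/def2-SVP raises the barrier, counted from the reactant at its lowest located minimum, by 1.2 kcal/mol.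

Now the barriers themselves, level by level. One set of structures, the saddle point and the minima on both sides as optimised at B3LYP-D3(BJ)/def2-SVP, gives a barrier in electronic energy above the reactant at its lowest located minimum in the gas phase of 37.8 kcal/mol at B3LYP-D3(BJ)/def2-SVP, 37.4 kcal/mol at B3LYP-D3(BJ)/6-31G(d), 41.9 kcal/mol at M06-2X/def2-TZVP and 39.0 kcal/mol at PBE0-D3(BJ)/def2-TZVP.

What separates the two ends of the step? The calculation finds a reaction energy of 0.0 kcal/mol in electronic energy between the reactant and the product, each at its lowest located minimum at B3LYP-D3(BJ)/def2-SVP in the gas phase.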